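Student: Which bonds have to be made and broken in `[O:1]=[CH2:9].C#C[O:4][C:6]#C>>C#C[O:4][CH2:9][O:1][C:6]#C`, and what barrier does the step have?

Tutor: C9-O4 and O1-C6 have to be made, and O4-C6 has to be broken. The steps of one class all share one pattern of changing bonds between the same elements; in this step two carbon-oxygen bonds form, a carbon-oxygen bond breaks and a carbon-oxygen double bond becomes a single bond; the members are steps that start from two molecules, taken from a public data set and computed anew. The class takes in which changing bonds share an atom and leaves out all else in a structure; in size the members go up to 10 non-hydrogen atoms.

Take the two molecules in turn. One is formaldehyde, `[O:1]=[CH2:9]`: C9 carries two hydrogens and is joined to O1 by a double bond, and O1 carries nothing else. The other is diethynyl ether, `C#C[O:4][C:6]#C`: O4 is its one oxygen, and it bridges two ethynyl groups. C6 is the inner carbon of one of these groups, held to its outer carbon by a triple bond, and that outer carbon ends in a hydrogen. The other ethynyl group is joined to O4 through an unlabelled inner carbon.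

The carbon of formaldehyde takes the bridging oxygen: C9-O4 is a new bond. The oxygen of formaldehyde takes the ethynyl carbon: O1-C6 is a new bond. O4-C6 is lost, and C9-O1 drops to a single bond. At the saddle point the reacting atoms O1, C9, O4 and C6 form a ring of four atoms. New in the product, `C#C[O:4][CH2:9][O:1][C:6]#C`, are two oxygens on one methylene carbon, C9, and each of these oxygens bears one ethynyl group.

Electronic energies in the gas phase, barriers from the separated molecules; both levels on geometries from B3LYP-D3(BJ)/def2-SVP. At M06-2X/def2-TZVP this step's barrier is 59.0 kcal/mol, at ωB97M-V/def2-TZVP 58.2 kcal/mol: a move by -0.8 kcal/mol. Eight of ten of the 102 steps of its class computed alike show a move between -3.4 kcal/mol and -1.1 kcal/mol, with a median of -2.1 kcal/mol: this step lies over the upper end of that span. The barrier at ωB97M-V/def2-TZVP of a next step computed alike is estimated by its barrier at M06-2X/def2-TZVP with the class's median added, give or take 1.3 kcal/mol: in the class itself that held for eight of ten or more of the steps. This step's own barriers, 59.0 kcal/mol at M06-2X/def2-TZVP and 58.2 kcal/mol at ωB97M-V/def2-TZVP, differ by 0.8 kcal/mol; the class's median added gives a sum of 56.9 kcal/mol, 1.3 kcal/mol away: within the allowance; on this step the median added makes the miss larger, not smaller; that allowance is the span's longer side from the median: a step can lie beyond the end nearer the median and within the allowance. This step belongs to the 102 steps counted.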